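In `C/[N+:5]([O-:1])=[CH:8]/C1CC1` N5 carries a formal positive charge, a methyl group and O1, which bears the formal negative charge. N5 is doubly bonded to C8, and C8 carries a cyclopropyl group. In `N#C/[CH:7]=[CH:4]/C#N` the double bond joins C4 and C7, and each of these two carbons bears one cyano group. Drawn in full, the reaction is `C/[N+:5]([O-:1])=[CH:8]/C1CC1.N#C/[CH:7]=[CH:4]/C#N>>C[N:5]1[O:1][C@H:4](C#N)[C@@H:7](C#N)[C@H:8]1C1CC1`. As drawn, from left to right, this step is a 1,3-dipolar cycloaddition of a nitrone to an alkene. Two bonds form, C8-C7 and O1-C4. C8-N5 drops to a single bond, and so does C7-C4. The product carries a five-membered ring with the methyl group on its nitrogen, a cyclopropyl group on the neighbouring carbon and a cyano group on each of the next two carbons.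

The forecaster reasoned that the cyano groups would lower the empty pi orbital of the alkene. It expected a favourable orbital interaction with the nitrone. The forecaster expected this pairing to lower the barrier relative to a nitrone adding to a plain alkene. The forecaster reasoned that two sigma bonds replacing two pi bonds would make the reaction exothermic. It also expected the new ring and the lost delocalisation of the nitrone to cost something.

The question now is how high the saddle point stands. Unless something else is named, an energy here is an electronic energy at ωB97M-V/def2-TZVP on geometries from B3LYP-D3(BJ)/def2-SVP in the gas phase and a barrier is counted from the separated molecules. The calculation puts the saddle point at a barrier of 6.4 kcal/mol at ωB97M-V/def2-TZVP//B3LYP-D3(BJ)/def2-SVP in the gas phase, in electronic energy, above the separated molecules. The blind forecast of 12.0 kcal/mol for the barrier in electronic energy above the separated molecules at ωB97M-V/def2-TZVP//B3LYP-D3(BJ)/def2-SVP in the gas phase was 5.6 kcal/mol too high.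

The same saddle point can be quoted in several kinds of energy, each of them correct. Zero-point energy is the vibrational energy that a molecule keeps even in its lowest state. That term brings the count to a barrier of 8.0 kcal/mol at ωB97M-V/def2-TZVP//B3LYP-D3(BJ)/def2-SVP in the gas phase, in electronic energy with zero-point energy, above the separated molecules. The next kind of energy yields a barrier of 7.2 kcal/mol at ωB97M-V/def2-TZVP//B3LYP-D3(BJ)/def2-SVP in the gas phase, in enthalpy, above the separated molecules. The step to free energy gives a barrier of 21.5 kcal/mol at ωB97M-V/def2-TZVP//B3LYP-D3(BJ)/def2-SVP in the gas phase, in free energy (harmonic, 1 atm), above the separated molecules. A separate treatment of the low modes comes to a barrier of 21.5 kcal/mol at ωB97M-V/def2-TZVP//B3LYP-D3(BJ)/def2-SVP in the gas phase, in free energy (low modes after Grimme, 1 atm), above the separated molecules. The standard state is the remaining term, and with it the calculation has a barrier of 19.6 kcal/mol at ωB97M-V/def2-TZVP//B3LYP-D3(BJ)/def2-SVP in the gas phase, in free energy (harmonic, 1 M), above the separated molecules and a barrier of 19.7 kcal/mol at ωB97M-V/def2-TZVP//B3LYP-D3(BJ)/def2-SVP in the gas phase, in free energy (low modes after Grimme, 1 M), above the separated molecules.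

Every barrier so far starts from the separated molecules. The two partners also meet in a complex at the reactant end of the path, and this minimum is a starting point of its own. On that zero the saddle point stands at a barrier of 16.2 kcal/mol at ωB97M-V/def2-TZVP//B3LYP-D3(BJ)/def2-SVP in the gas phase, in electronic energy, above the complex of the two partners. Its free-energy counterpart is a barrier of 18.4 kcal/mol at ωB97M-V/def2-TZVP//B3LYP-D3(BJ)/def2-SVP in the gas phase, in free energy (low modes after Grimme, 1 M), above the complex of the two partners.

There remains the place where the step leads. The path ends with a -19.4 kcal/mol reaction energy at ωB97M-V/def2-TZVP//B3LYP-D3(BJ)/def2-SVP in the gas phase, in electronic energy, between the minima at the two ends of the path. The two sides show a -29.7 kcal/mol reaction energy at ωB97M-V/def2-TZVP//B3LYP-D3(BJ)/def2-SVP in the gas phase, in electronic energy, between the separate, relaxed molecules of the two sides. The blind forecast of -33.0 kcal/mol for the reaction energy in electronic energy between the separate, relaxed molecules of the two sides at ωB97M-V/def2-TZVP//B3LYP-D3(BJ)/def2-SVP in the gas phase was 3.3 kcal/mol too low.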